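The bonds at issue in `CS[C:4](=[S:9])[O:2][c:5]1ccccc1Oc1ccccc1>>CS[C:4]([S:9][c:5]1ccccc1Oc1ccccc1)=[O:2]` are C5-S9, which forms, and C5-O2, which breaks. The step drawn here, read from left to right, is a 1,3 shift of an aryl group from oxygen to sulfur in O-aryl thiono compounds.

The reactant, `CS[C:4](=[S:9])[O:2][c:5]1ccccc1Oc1ccccc1`, is a neutral dithiocarbonate with no formal charge on any atom. Its central carbon, C4, carries three substituents: a methylthio group through a single bond, the sulfur S9 through a double bond, and the oxygen O2 through a single bond. O2 is bonded to two atoms, C4 and C5, and C5 is a carbon of a benzene ring. Apart from O2, the neighbours of C5 are two ring carbons, and C5 bears no hydrogen. One of those two neighbours carries a phenoxy group, whose oxygen joins this ring to a second, unsubstituted benzene ring. S9 is terminal in the reactant, bonded to C4 alone. O2 and S9 share C4 as a neighbour, and the aryl group moves between them by way of its carbon C5. The C4-S9 bond drops to a single bond, and O2-C4 rises to a double bond. What is new in the product, `CS[C:4](=[O:2])[S:9][c:5]1ccccc1Oc1ccccc1`, is a carbonyl group at C4 and a sulfur bridge, S9, between C4 and the ring carbon C5.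

Counted from the reactant at its lowest located minimum: electronic energies, gas phase, geometries from B3LYP-D3(BJ)/def2-SVP throughout. This step's barrier reads 41.0 kcal/mol at B3LYP/def2-SVP and 40.8 kcal/mol at B3LYP-D3(BJ)/def2-SVP, a move by -0.2 kcal/mol. Computed alike, 253 steps of its class show a median move of -0.2 kcal/mol; eight of ten of those steps lie between -0.5 kcal/mol and +0.3 kcal/mol: this step lies inside that span. A small median move, -0.2 kcal/mol: the allowance is what to mind; take what B3LYP/def2-SVP gives for the barrier of a next step computed alike, add the class's median, and the result estimates the B3LYP-D3(BJ)/def2-SVP barrier within an allowance of 0.5 kcal/mol: among the steps counted the allowance covered eight of ten or more. The bare distance between this step's two barriers is 0.2 kcal/mol; once the median is added the distance is 0.0 kcal/mol (the sum: 40.8 kcal/mol): within the allowance. The 253 steps counted include this step.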